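`[CH:8]#[N+:5][O-:4].CC[C:2]#[C:7]C(=O)OC`

An ethyl group sits on C2 and a methyl ester group on C7, the two carbons of the triple bond in the alkyne `CC[C:2]#[C:7]C(=O)OC`. The nitrile oxide `[CH:8]#[N+:5][O-:4]` carries one hydrogen on C8; its chain of three heavy atoms runs from C8 through N5 to O4, with a formal positive charge on N5 and a formal negative charge on O4. The reaction as drawn is `[CH:8]#[N+:5][O-:4].CC[C:2]#[C:7]C(=O)OC>>CC[c:2]1[o:4][n:5][cH:8][c:7]1C(=O)OC`. As drawn, from left to right, this step is a 1,3-dipolar cycloaddition of a nitrile oxide to an alkyne.

The two ends of the chain, C8 and O4, are the atoms that bond to the alkyne. Two bonds form. C8-C7 joins the hydrogen-bearing carbon of the nitrile oxide to the alkyne carbon that holds the ester group. O4-C2 joins the oxygen to the alkyne carbon that holds the ethyl group. At the saddle point the reacting atoms C8, N5, O4, C2 and C7 form a ring of five atoms. The bonds C8-N5 and C7-C2 are both triple in the reactants, and both are ring bonds in the product. N5-O4 is drawn as a single bond on both sides of the arrow. The product `CC[c:2]1[o:4][n:5][cH:8][c:7]1C(=O)OC` is a neutral five-membered ring that holds one oxygen and one nitrogen side by side, and neither atom bears a formal charge in it. Of its three carbons, C2 now bears the ethyl group and the ring oxygen, C7 bears the ester group, and C8 keeps its hydrogen.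

The geometries come from B3LYP-D3(BJ)/def2-SVP; the barriers, electronic energies in the gas phase, count from the separated molecules. This step's barrier is 9.5 kcal/mol at B3LYP-D3(BJ)/def2-SVP and 12.1 kcal/mol at B3LYP-D3(BJ)/def2-TZVP: it moves by +2.6 kcal/mol. Over 111 steps of the class, computed alike, that change has a median of +2.8 kcal/mol; its middle eight tenths run from +2.2 kcal/mol to +3.8 kcal/mol: this step lies inside that span. Add the class's median to a barrier at B3LYP-D3(BJ)/def2-SVP: in eight of ten or more of these steps the sum lay within 1.0 kcal/mol of the barrier at B3LYP-D3(BJ)/def2-TZVP; on a next step of the class allow for as much. For this step too the sum came within the allowance: 12.3 kcal/mol, 0.2 kcal/mol from its barrier at B3LYP-D3(BJ)/def2-TZVP; without the median added the miss is 2.6 kcal/mol; this step is one of the 111 steps counted.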